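`COC(=O)[C:4]1=[C:2](C(F)F)[CH2:7][N:1]=[N:9][CH2:5]1`

What has to break: C7-N1 and C5-N9, the two carbon-nitrogen bonds of the ring. Nothing new forms between atoms that were apart; every other change is a change of order between atoms already joined. The step as drawn: `COC(=O)[C:4]1=[C:2](C(F)F)[CH2:7][N:1]=[N:9][CH2:5]1>>COC(=O)[C:4]([C:2](C(F)F)=[CH2:7])=[CH2:5].[N:1]#[N:9]`.

Left side first. The reactant `COC(=O)[C:4]1=[C:2](C(F)F)[CH2:7][N:1]=[N:9][CH2:5]1` is a six-membered ring. Inside it N1 and N9 are joined by a double bond, and C4 and C2 by another. C7 sits between C2 and N1; C5 sits between C4 and N9. The ester group stands on C4, the difluoromethyl group on C2.

On the right stand two molecules, the diene `[CH2:5]=[C:4]([C:2](=[CH2:7])C(F)F)C(=O)OC` and dinitrogen `[N:1]#[N:9]`. Every ring atom ends up in one of them: C4, C2, C7 and C5 in the diene, N1 and N9 in dinitrogen. Counting the order changes from the drawn ends: C7-C2 rises to a double bond, C4-C5 rises to a double bond, C2-C4 drops to a single bond, and N9-N1 rises to a triple bond.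

The step drawn here, read from left to right, is a retro-Diels-Alder loss of dinitrogen from a 3,6-dihydropyridazine to a diene.

What I want to pin down for this step: where on the path does the top lie, and how high is it? How far along the stretch does each of the two breaking bonds get to the middle of its change? Does the path have a resting place somewhere between its ends? And where does the energy of the step end up relative to where it began?

Conventions for everything below. Barriers are counted from the minimum at the reactant end of the path; unless something else is named they are given in electronic energy, in the gas phase, at B3LYP-D3(BJ)/def2-SVP. The bond orders are of Wiberg's kind, in the IAO basis.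

Note to self: the points I track lie in the stretch of the path in which the bonds change, and that stretch is only a part of the whole path.

Begin near the reactant end of that stretch, with the eyes on the two carbon-nitrogen bonds of the ring and what they measure. 1% into the stretch of the path in which the bonds change, the electronic energy at B3LYP-D3(BJ)/def2-SVP in the gas phase stands at 3.2 kcal/mol above the minimum at the reactant end of the path; C7-N1 is 1.56 Å long (bond order 0.89), C5-N9 is 1.54 Å long (0.91). Keep those lengths and bond orders as the reference for the later point.

Now the top of the climb. Where does it come? The transition state comes at 29% of the stretch of the path in which the bonds change. Judged by how far the bond changes have come, the transition state is early.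

How high is it? The calculation finds a barrier in electronic energy above the minimum at the reactant end of the path at B3LYP-D3(BJ)/def2-SVP in the gas phase that comes to 10.6 kcal/mol. Right beside it belongs a barrier in electronic energy above the minimum at the reactant end of the path at ωB97M-V/def2-TZVP//B3LYP-D3(BJ)/def2-SVP in the gas phase that comes to 13.0 kcal/mol.

Next the two breaking bonds, one at a time. At what point does each stand at the middle of its change? C7-N1 reaches half of its change at 33% of the stretch of the path in which the bonds change, and C5-N9 reaches half of its change at 39% of that stretch.

And is there a resting place along the way? The path has a single stage.

Now look at the same two carbon-nitrogen bonds at the other end of the stretch, and at the gap between each methylene carbon and its nitrogen there. 97% into the stretch of the path in which the bonds change, the electronic energy at B3LYP-D3(BJ)/def2-SVP in the gas phase stands at 17.9 kcal/mol below the minimum at the reactant end of the path; C7-N1 is 2.53 Å long (bond order 0.05), C5-N9 is 2.47 Å long (0.06). At 97% of that stretch the path is not yet at its end: the energy there lies 12.3 kcal/mol above the minimum at the product end of the path. In the calculation the step as a whole has a reaction energy of -30.2 kcal/mol in electronic energy between the minima at the two ends of the path at B3LYP-D3(BJ)/def2-SVP in the gas phase. For steps of this kind the more reliable ωB97M-V/def2-TZVP puts the reaction energy about 5 kcal/mol lower than B3LYP-D3(BJ)/def2-SVP does, which would make it about -35 kcal/mol for this step.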